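`[RhH2+:6]<-1<-2(<-[P:1](CC[P:4]1(C)C)(C)C)(<-[OH:2]C)<-[CH:8](=[CH2:5]2)CN([C@@H](c1ccc(OC)cc1)C)CC[N:7]1CCN(CC1)C`

The unnamed hydride on Rh6, the five-membered chelate ring through P1 and P4, and the amine arm on C8 stay in place on both sides of the step. The step reads: `[RhH2+:6]<-1<-2(<-[P:1](CC[P:4]1(C)C)(C)C)(<-[OH:2]C)<-[CH:8](=[CH2:5]2)CN([C@@H](c1ccc(OC)cc1)C)CC[N:7]1CCN(CC1)C>>[RhH+:6]<-1([C@@H:8]([CH3:5])CN(CC[N:7]2CCN(C)CC2)[C@@H](c2ccc(OC)cc2)C)(<-[P:1](CC[P:4]1(C)C)(C)C)<-[OH:2]C`

What happens here is a hydride shift from a cationic rhodium dihydride to the end carbon of a bound alkene. In the starting complex Rh6 holds bis(dimethylphosphino)ethane and methanol. Energies and geometries were taken from OrbMol v2, which is a neural network potential. The alkene sits on Rh6 through C8 and C5, and the arm from C8 runs through a tertiary amine nitrogen, which carries a stereocentre with a methoxyphenyl group, to N7 of a methylpiperazine ring. The alkene starts lined up with the bond from Rh6 to H6, so no turn is in the barrier. One arrangement of the ligands was computed. The complex bears a single positive charge, with no counterion.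

A blind forecast came first; the forecaster had the drawing, the kind of step and a note on the starting form, and no number. It reasoned that hydride migration onto a bound alkene at a cationic centre was usually easy, with the spherical orbital of H6 bonding to both Rh6 and C5 throughout the shift and the positive charge making the alkene a good acceptor. The chelating diphosphine, it judged, kept the metal electron-rich enough to hold the remaining hydride, and its small methyl groups added little crowding, which pointed to a low barrier. It charged a small extra cost for placing the metal on the more substituted C8 beside the bulky amine arm, both in the barrier and in the end form. The end form gained a new carbon-hydrogen bond and a metal-carbon sigma bond but lost the donation from the alkene and left an open site, which the forecaster thought a weak agostic contact or a loose approach by the amine or methanol would partly fill, leaving the step moderately downhill. It placed the saddle early to middling, with the bond from Rh6 to H6 stretched only a little and H6 still mostly on the metal.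

C5-H6 forms, and Rh6-H6 and Rh6-C5 pass into an agostic contact. The drawing leaves it out, but at the end H6 and C5 are still held by Rh6, an agostic contact. Before the step Rh6-H6 is 1.58 Å, at the transition state 1.62 Å, after the step 1.88 Å. The guess for Rh6-H6 at the transition state, 1.65 Å, lay 0.03 Å too long. Before the step Rh6-C5 is 2.26 Å, at the saddle point 2.24 Å, after the step 2.34 Å. C5-H6 is 1.18 Å after the step, and no length is given for C5-H6 at the saddle point, where the method is less sure. At the saddle point Rh6-C8 is 2.14 Å, after the step 2.05 Å. At the saddle point C8-C5 reads 1.42 Å; it is 1.37 Å before the step and 1.50 Å after the step. Before the step Rh6-P1 is 2.36 Å, at the transition state 2.32 Å, after the step 2.22 Å, and Rh6-P4 goes from 2.25 Å before the step to 2.30 Å in the transition structure and to 2.36 Å after the step. Away from the metal, H2 is the hydroxyl hydrogen of the methanol and N7 the ring nitrogen at the end of the arm. Before the step the distance H2···N7 is 3.1 Å, at the saddle point 2.4 Å, after the step 2.2 Å.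

OrbMol v2 was fitted to ωB97M-V/def2-TZVPD; a small network taught at this level on like steps corrected the electronic energies. Electronic energies contain no zero-point energy, and a hydrogen moves in this step. Barriers start from the starting form, in gas-phase electronic energy. The step passes over a 4.9 kcal/mol barrier. The path began from a single starting conformer. For the barrier the forecast was 7.0 kcal/mol, 2.1 kcal/mol too high. The end lies 1.6 kcal/mol below the start. On the end minus the start the forecaster said -4.0 kcal/mol, which is 2.4 kcal/mol too low.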